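Notes to self on this fragmentation, starting from `C[CH:7](O[C:9](NN)=[O:1])[CH2:4][OH:2]`. C7 carries a methyl group, the ester-type oxygen of the carbamate, and the hydroxymethyl arm, which is C4 with O2 and H2 on it. C9 is the carbonyl carbon: double bond to O1, a hydrazine group on one side, the oxygen leading back to C7 on the other. The atoms C7, C4, O2, H2, O1 and C9 are the ones that do the work.

The products are `C[CH:7]1O[C:9]1(NN)[OH:1]` and `[O:2]=[CH2:4]`. Reading the change off the drawings: C7-C4 breaks and O2-H2 breaks, C7-C9 forms and O1-H2 forms. C4-O2 rises to a double bond, which makes the formaldehyde. C9-O1 drops to a single bond, leaving a hydroxyl group on C9. C7, C9 and the oxygen between them are now all joined to each other, so the first product holds a three-membered ring, with the hydroxyl and hydrazine groups both on C9. At the saddle point the reacting atoms form a ring of six atoms.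

The saddle point and the minima on either side were optimised at B3LYP-D3(BJ)/def2-SVP; every other level is a single point on those geometries. Convention for the energies: what follows is electronic energy at B3LYP-D3(BJ)/def2-SVP in the gas phase wherever nothing else is named, with each barrier counted from the minimum at the reactant end of the path.

What I want to keep for later: how high is this barrier, and how does the number move when the level changes while the geometries stay as they are?

Shifts come ahead of the absolute values, one level after the other. Going to the Minnesota level, set against B3LYP-D3(BJ)/def2-SVP, M06-2X/def2-TZVP//B3LYP-D3(BJ)/def2-SVP raises the barrier, counted from the minimum at the reactant end of the path, by 2.3 kcal/mol, both in electronic energy in the gas phase. For the remaining level, set against B3LYP-D3(BJ)/def2-SVP, ωB97M-V/def2-TZVP//B3LYP-D3(BJ)/def2-SVP raises the barrier, counted from the minimum at the reactant end of the path, by 3.6 kcal/mol, both in electronic energy in the gas phase.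

Now the barriers themselves, in the same order of levels: on the geometries optimised at B3LYP-D3(BJ)/def2-SVP, the saddle point's and those of the minima on both sides, the barrier in electronic energy above the minimum at the reactant end of the path in the gas phase comes to 78.3 kcal/mol at B3LYP-D3(BJ)/def2-SVP, 80.6 kcal/mol at M06-2X/def2-TZVP and 81.9 kcal/mol at ωB97M-V/def2-TZVP.

Reaction energies get their own paragraph. How do the product-side minima sit against the reactant-side one? At the geometry's own level the calculation finds a reaction energy of 61.8 kcal/mol in electronic energy between the minima at the two ends of the path at B3LYP-D3(BJ)/def2-SVP in the gas phase. Next in line is a reaction energy of 59.6 kcal/mol in electronic energy between the minima at the two ends of the path at M06-2X/def2-TZVP//B3LYP-D3(BJ)/def2-SVP in the gas phase. The list closes with a reaction energy of 59.4 kcal/mol in electronic energy between the minima at the two ends of the path at ωB97M-V/def2-TZVP//B3LYP-D3(BJ)/def2-SVP in the gas phase.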